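Two molecules stand at the reactant end of the path, and a synthetic chemist can read the job off them. Here is the reaction as drawn: `C1C[N+:1]([O-:5])=[CH:7]C1.C/[CH:3]=[CH:9]/C>>C[C@@H:3]1[C@H:7]2CCC[N:1]2[O:5][C@H:9]1C`.

The left-hand partner is a five-membered ring with one nitrogen in it, N1. N1 carries a formal positive charge and is double-bonded to C7, a ring carbon with one hydrogen. O5 hangs off N1 and carries the formal negative charge. The other three ring atoms are plain methylene groups. The right-hand partner is a four-carbon chain with its double bond in the middle: C3 and C9 each hold one methyl group and one hydrogen, and the two methyl groups are drawn trans across that double bond.

The step drawn here, read from left to right, is a 1,3-dipolar cycloaddition of a nitrone to an alkene.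

Now the bookkeeping. Two bonds form: C7-C3 and O5-C9. C7-N1 drops to a single bond, and C3-C9 drops to a single bond. The formal charges are gone from the drawing of the product. That product has two five-membered rings sharing one bond. The new ring runs through C3, C7, N1, O5 and C9, and the bond it shares with the old ring is C7-N1. The three carbons C3, C7 and C9 are stereocentres in the drawing.

What a chemist wants next is distances and heights along the path. Throughout, the level is B3LYP-D3(BJ)/def2-SVP in the gas phase, the energies are given in electronic energy and a barrier is counted from the complex of the two partners, unless something else is named. The bond orders are of Wiberg's kind, in the IAO basis.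

The atoms to watch are C7 and C3 on one side, O5 and C9 on the other. At 4% of the stretch of the path in which the bonds change, the electronic energy at B3LYP-D3(BJ)/def2-SVP in the gas phase is 7.3 kcal/mol above the complex of the two partners, with C7-C3 at 2.66 Å (bond order 0.06), O5-C9 at 2.56 Å (0.06).

Where does the transition state lie? The transition state comes at 48% of the stretch of the path in which the bonds change. Judged by how far the bond changes have come, the transition state is early.

How high is the barrier to get there? The climb comes out as a barrier of 18.2 kcal/mol at B3LYP-D3(BJ)/def2-SVP in the gas phase, in electronic energy, above the complex of the two partners, and right beside it stands a barrier of 21.6 kcal/mol at ωB97M-V/def2-TZVP//B3LYP-D3(BJ)/def2-SVP in the gas phase, in electronic energy, above the complex of the two partners. Along the path the bonds change in one stage.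

Now come back to C7 and C3, and to O5 and C9, the atom pairs that close the new ring. At 96% of the stretch of the path in which the bonds change, the electronic energy at B3LYP-D3(BJ)/def2-SVP in the gas phase is 12.7 kcal/mol below the complex of the two partners, with C7-C3 at 1.62 Å (bond order 0.93), O5-C9 at 1.56 Å (0.87). From the point at 96% of that stretch the energy has 9.6 kcal/mol yet to fall to the minimum at the product end of the path. The step as a whole has a reaction energy of -22.3 kcal/mol at B3LYP-D3(BJ)/def2-SVP in the gas phase, in electronic energy, between the minima at the two ends of the path.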